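Which bonds change in this step, and what can I carry from its barrier to a further step of the same kind? Start with the groups as drawn in `C/[N:9]=[CH:5]/[C:8](C1CC1)=[N+:6]=[N-:2]>>C[n:9]1[cH:5][c:8](C2CC2)[n:6][n:2]1`: a methyl group sits on N9, a hydrogen on C5 and a cyclopropyl group on C8. As drawn, from left to right, this step is a ring closure of an alpha-diazoimine to a 1,2,3-triazole. The reactant is an open chain in which N9 is double-bonded to C5, and C5 is singly bonded to C8. C8 carries the diazo unit, with a formal plus charge on its central atom N6 and a formal minus charge on its terminal atom N2. The product is a five-membered ring of N9, C5, C8, N6 and N2 with no formal charges. N9-N2 forms and closes that ring. N9-C5 and C8-N6 drop to single bonds, and C5-C8 rises to a double bond. Barriers are heights above the reactant at its lowest located minimum; the barriers told here are electronic energies, all at B3LYP-D3(BJ)/def2-SVP; the geometries are those optimised in the gas phase, and a solvent model enters by single-point energies on them. For this step a barrier of 9.3 kcal/mol in a conductor-like polarizable continuum model of acetonitrile stands beside one of 8.9 kcal/mol in the SMD (solvation model based on density) continuum model of acetonitrile: the change of model shifts the barrier by -0.4 kcal/mol. With 92 steps of this class counted, the median shift of the barrier is -0.6 kcal/mol; eight of ten lie between -0.7 kcal/mol and -0.4 kcal/mol; this step belongs to those counted and lies at the upper edge of that span. If a further step of this class is in question, the estimate of the barrier in the SMD model of acetonitrile is the value in the conductor-like model of acetonitrile less 0.6 kcal/mol; that estimate has a margin of 0.2 kcal/mol, the span's greatest distance from the median; what the margin covers is the shift's spread among the counted steps, not a model's error. With this step's own numbers the rule reads 9.3 kcal/mol less 0.6 kcal/mol, or 8.7 kcal/mol; the calculation in the SMD model of acetonitrile gives 8.9 kcal/mol; the two lie 0.2 kcal/mol apart, inside the margin; had nothing been taken off, 0.4 kcal/mol would lie between the two.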